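The labelled chain in `CC(C)C/[CH:9]=[CH:1]/[CH:11]=[CH:2]\[CH:3]=[CH:5]/[CH:8]=[CH2:7]>>CC(C)C[C@@H:9]1[CH2:7]\[CH:8]=[CH:5]/[CH:3]=[CH:2]\[CH:11]=[CH:1]/1` carries an isobutyl group on C9, one of its two ends, and C1 next to that end bears a hydrogen. The other end, C7, is a bare methylene end, joined to C8. The chain holds four double bonds separated by single bonds, and the product is an eight-membered ring with three double bonds. One bond forms: C7-C9 closes the ring. Each of C7-C8, C5-C3, C2-C11 and C1-C9 drops to a single bond. Each of C8-C5, C3-C2 and C11-C1 rises to a double bond. How far apart are C7 and C9 at the transition state? How far has the new bond come there, and where do the bonds of the chain stand? Does charge shift at either reacting end? How high is the barrier, and where does the step end?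

The charges are IAO charges and the bond orders are of Wiberg's kind, in the IAO basis, at B3LYP-D3(BJ)/def2-SVP. The saddle point has C7-C9 at 2.31 Å at the transition state, against C7-C9 at 1.54 Å at the product end of the path. Its new bond appears as C7-C9 with a bond order of 0.31 at the transition state. Beside the reacting atoms, the structure shows C7-C8 with a bond order of 1.53 and C1-C9 with a bond order of 1.49. Further in, C5-C3 with a bond order of 1.48 and C2-C11 with a bond order of 1.48 complete the bonds drawn double in the chain. The bonds drawn single in the chain appear as C8-C5 with a bond order of 1.35, C3-C2 with a bond order of 1.36 and C11-C1 with a bond order of 1.36. At one reacting end, the calculation places a charge of -0.26 e on C7 at the reactant end of the path and a charge of -0.25 e on C7 at the transition state. The substituted end carries a charge of -0.09 e on C9 at the reactant end of the path and a charge of -0.08 e on C9 at the transition state. This is an early transition state, because C7-C9 has made 27% of its change in bond order at the transition state.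

The step drawn here, read from left to right, is an 8 pi electrocyclic ring closure of an octatetraene. The barrier is counted from the lowest conformer of the tetraene; the reactant end of the computed path is a coiled form of the chain that lies above that conformer, so a height counted from that end is smaller and is not the barrier of the reaction. Unless something else is named, barriers are counted from the reactant at its lowest located minimum and given in electronic energy, in the gas phase, at B3LYP-D3(BJ)/def2-TZVP//B3LYP-D3(BJ)/def2-SVP. The climb comes out as a barrier of 14.1 kcal/mol at B3LYP-D3(BJ)/def2-TZVP//B3LYP-D3(BJ)/def2-SVP in the gas phase, in electronic energy, above the reactant at its lowest located minimum. The step ends with a -4.2 kcal/mol reaction energy at B3LYP-D3(BJ)/def2-TZVP//B3LYP-D3(BJ)/def2-SVP in the gas phase, in electronic energy, between the reactant and the product, each at its lowest located minimum. For steps of this kind the more reliable ωB97M-V/def2-TZVP puts the reaction energy about 6 kcal/mol lower than B3LYP-D3(BJ)/def2-TZVP does, which would make it about -10 kcal/mol for this step.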